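Reading `C/[N:6]=[CH:2]/[O:7][C:4](=O)C1CC1>>C[N:6]([CH:2]=[O:7])[C:4](=O)C1CC1` from the left, a methyl group sits on N6, and N6 is double-bonded to C2. C2 carries one hydrogen and a single bond to O7. O7 is joined to C4, and C4 bears a carbonyl oxygen and a cyclopropyl ring. The step drawn here, read from left to right, is a Mumm rearrangement. The reactant is one molecule in which C2 and O7 stand between N6 and C4. N6-C4 forms and O7-C4 breaks, which puts the acyl group on nitrogen in place of oxygen. C2-N6 drops to a single bond, and C2-O7 rises to a double bond. What is new in the product `C[N:6]([CH:2]=[O:7])[C:4](=O)C1CC1` is a formyl group at C2, and N6 now bears three carbons: the methyl carbon, C2 and C4. In the steps of this class one molecule passes through the saddle point; either barrier is a height above the reactant at its lowest located minimum; energies, harmonic frequencies and geometries are from B3LYP-D3(BJ)/def2-SVP, gas phase. Zero-point energy is what a molecule's vibrations keep at absolute zero; a barrier takes in its change from starting point to saddle point. The electronic barrier of this step, 20.8 kcal/mol, becomes 20.1 kcal/mol with zero-point energy: the correction amounts to -0.7 kcal/mol. Among 155 steps of this class the correction runs from -1.1 kcal/mol to -0.6 kcal/mol in four cases of five, with -0.8 kcal/mol as its median; the step told here lies inside that range. With 0.8 kcal/mol taken off, the electronic barrier met the barrier with zero-point energy within 0.3 kcal/mol in at least four of five counted steps; the same serves for a further step of the class. The rule's answer for this step is 20.0 kcal/mol, the calculated barrier 20.1 kcal/mol; they part by 0.1 kcal/mol: inside the margin.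

How often such an estimate holds was counted on some computed cases of the class; for further cases it may hold less often.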